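A: Start with the drawn reactant, `O=[C:4](O)[O:1][C:5]1(O)C(O)[NH:2]1`. C5 is a ring carbon in a three-membered ring with N2 and a carbon that bears a hydroxyl group. C5 carries a hydroxyl group of its own and, through O1, the carbonic acid unit centred on C4.

B: And C4 itself?

A: C4 holds a carbonyl oxygen, a hydroxyl group and O1. N2 carries one hydrogen and sits between the two ring carbons.

B: Now the product, `O=[C:4](O)[NH:2]C(O)[C:5](O)=[O:1]`. What has moved?

A: The C4 unit has gone from oxygen to nitrogen. N2-C4 forms, C4-O1 breaks. The small ring opens, as N2-C5 breaks. C5-O1 rises to a double bond, so C5 ends as the carbon of a carboxylic acid group, and N2 ends between C4 and the hydroxyl-bearing carbon.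

B: So the reacting atoms are N2, C4, O1 and C5. What shape do they take at the saddle point?

A: There they form a ring of four atoms. The saddle point and the minima on both sides of it were optimised at B3LYP-D3(BJ)/def2-SVP; every other level is a single point on those structures.

B: Then my questions. How high is the climb from the reactant minimum at the level of the geometries? What does each of the other levels make of that same climb? And what does the opening of the ring give back at the product end?

A: A convention to begin with: energies are given in electronic energy at B3LYP-D3(BJ)/def2-SVP in the gas phase, unless something else is named, and a barrier is counted from the minimum at the reactant end of the path.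

B: Go on, barriers before anything else.

A: For this acyl shift, the barrier in electronic energy above the minimum at the reactant end of the path in the gas phase, always with the saddle point and the minima on both sides as optimised at B3LYP-D3(BJ)/def2-SVP, comes to 37.4 kcal/mol at B3LYP-D3(BJ)/def2-SVP, 38.2 kcal/mol at B3LYP/def2-SVP, 38.1 kcal/mol at M06-2X/def2-TZVP and 35.7 kcal/mol at ωB97M-V/def2-TZVP.

B: And the reaction energies, in the same order of levels?

A: At the geometry's own level the calculation finds a -43.4 kcal/mol reaction energy in electronic energy between the minima at the two ends of the path at B3LYP-D3(BJ)/def2-SVP in the gas phase. Next comes a -42.3 kcal/mol reaction energy in electronic energy between the minima at the two ends of the path at B3LYP/def2-SVP//B3LYP-D3(BJ)/def2-SVP in the gas phase.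

B: The two levels with the other basis set?

A: One of them gives a -39.3 kcal/mol reaction energy in electronic energy between the minima at the two ends of the path at M06-2X/def2-TZVP//B3LYP-D3(BJ)/def2-SVP in the gas phase. The other yields a -41.9 kcal/mol reaction energy in electronic energy between the minima at the two ends of the path at ωB97M-V/def2-TZVP//B3LYP-D3(BJ)/def2-SVP in the gas phase.

B: Back to the barrier, then. How far does each level move it against the level of the geometries?

A: Taking them one by one, set against B3LYP-D3(BJ)/def2-SVP, B3LYP/def2-SVP//B3LYP-D3(BJ)/def2-SVP moves the barrier, counted from the minimum at the reactant end of the path, by 0.8 kcal/mol, which counts as about the same, both in electronic energy in the gas phase.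

B: The next one?

A: Here, set against B3LYP-D3(BJ)/def2-SVP, M06-2X/def2-TZVP//B3LYP-D3(BJ)/def2-SVP moves the barrier, counted from the minimum at the reactant end of the path, by 0.7 kcal/mol, which counts as about the same, both in electronic energy in the gas phase.

B: And the remaining level?

A: For that one, set against B3LYP-D3(BJ)/def2-SVP, ωB97M-V/def2-TZVP//B3LYP-D3(BJ)/def2-SVP lowers the barrier, counted from the minimum at the reactant end of the path, by 1.7 kcal/mol, both in electronic energy in the gas phase.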